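Look at the two partners before anything else. The nitrone `[CH2:5]=[N+:7]([O-:6])CC(=O)OC` has a bare methylene end, C5, doubly bonded to N7; N7 carries the formal positive charge, O6 the negative one, and the only further group on N7 is a methylene that leads to a methyl ester. The alkene `[CH2:1]=[C:9](C)[N+](=O)[O-]` also has a methylene end, C1, while C9 bears a methyl group and a nitro group. In the product `COC(=O)C[N:7]1[CH2:5][C@@:9](C)([N+](=O)[O-])[CH2:1][O:6]1` a five-membered ring has closed. Which bonds make it? C5-C9 forms and O6-C1 forms, and C9 ends up with four carbon or nitrogen neighbours and no hydrogen. At the saddle point the reacting atoms form a ring of five atoms, in the exo shape.

How high would you put the climb from the drawings alone? The forecaster reasoned that a nitrone with an unsubstituted methylene end should be a small, reactive dipole. It thought that the nitro group should polarize the alkene to suit the nitrone. The forecaster expected the new bond to the fully substituted C9 to cost something on the way up. For the reaction energy, the forecaster argued that trading two pi bonds for two sigma bonds should release energy, and that losing the conjugation of the nitro group with the double bond should take away part of that release.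

Now the convention: unless something else is named, an energy here is an electronic energy at ωB97M-V/def2-TZVP on geometries from B3LYP-D3(BJ)/def2-SVP in the gas phase, and a barrier is counted from the separated molecules. For this saddle point the calculation finds a barrier of 8.2 kcal/mol in electronic energy above the separated molecules at ωB97M-V/def2-TZVP//B3LYP-D3(BJ)/def2-SVP in the gas phase. On the height of the climb, the blind forecast of 17.0 kcal/mol for the barrier in electronic energy above the separated molecules at ωB97M-V/def2-TZVP//B3LYP-D3(BJ)/def2-SVP in the gas phase came out 8.8 kcal/mol too high. The ring closure itself comes with a reaction energy in electronic energy between the separate, relaxed molecules of the two sides at ωB97M-V/def2-TZVP//B3LYP-D3(BJ)/def2-SVP in the gas phase that comes to -37.2 kcal/mol. The blind forecast of -29.0 kcal/mol for the reaction energy in electronic energy between the separate, relaxed molecules of the two sides at ωB97M-V/def2-TZVP//B3LYP-D3(BJ)/def2-SVP in the gas phase came out 8.2 kcal/mol too high.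

Is that the only number you may call the barrier? Change the kind of energy step by step. As a start, going from electronic energy to electronic energy with zero-point energy at B3LYP-D3(BJ)/def2-SVP in the gas phase raises the barrier, counted from the separated molecules, by 2.0 kcal/mol. Next to it, going from electronic energy to enthalpy at B3LYP-D3(BJ)/def2-SVP in the gas phase raises the barrier, counted from the separated molecules, by 1.2 kcal/mol. With the free energy, going from electronic energy to free energy (harmonic, 1 atm) at B3LYP-D3(BJ)/def2-SVP in the gas phase raises the barrier, counted from the separated molecules, by 15.9 kcal/mol. Treat the low modes differently and you read a barrier of 24.3 kcal/mol in free energy (low modes after Grimme, 1 atm) above the separated molecules at ωB97M-V/def2-TZVP//B3LYP-D3(BJ)/def2-SVP in the gas phase. The standard state of a free energy for dissolved species is a fixed concentration of one mole per litre in place of a fixed pressure of gas. In that state the same saddle point has a barrier of 22.2 kcal/mol in free energy (harmonic, 1 M) above the separated molecules at ωB97M-V/def2-TZVP//B3LYP-D3(BJ)/def2-SVP in the gas phase.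

And from where do you count? The two partners can meet in a complex, and from there you get a barrier of 15.6 kcal/mol in electronic energy above the complex of the two partners at ωB97M-V/def2-TZVP//B3LYP-D3(BJ)/def2-SVP in the gas phase.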